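The labelled reaction `CC[C@:9]1(c2cccc([N+](=O)[O-])c2)[CH2:7][C:5](=O)[O:1]1>>CC[C:9](c1cccc([N+](=O)[O-])c1)=[CH2:7].O=[C:5]=[O:1]` places an ethyl group and a phenyl ring on C9, and that ring bears a nitro group at a meta position. As drawn, from left to right, this step is a loss of carbon dioxide from a beta-lactone ([2+2] cycloreversion to an alkene).

The reactant is a four-membered ring made up of O1, C5, C7 and C9. C9 is a quaternary carbon: beyond the ethyl group and the aryl ring, it is bonded to the ring oxygen O1 and to the ring methylene C7. It is the one stereocentre of the molecule, drawn with a defined configuration. C7 bears two hydrogens and links C9 to C5. C5 is the carbonyl carbon of the lactone, with an exocyclic oxygen doubly bonded to it and single bonds to C7 and O1. O1 is the ring oxygen of the ester, held between C5 and C9. The nitro group stands outside the four-membered ring: its nitrogen carries a formal positive charge, one of its oxygens a formal negative charge, and the molecule as a whole is neutral.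

Two ring bonds break in this step, C7-C5 and C9-O1, and the ring comes apart into two molecules. The other two ring bonds remain, and each rises to a double bond: C7-C9 and O1-C5. The alkene is achiral, with C9 bearing the ethyl group, the aryl ring and the double bond to the methylene end C7. C5 now bears two double bonds, one to O1 and one to the former carbonyl oxygen.

Electronic energies in the gas phase, barriers from the reactant at its lowest located minimum; both levels on geometries from B3LYP-D3(BJ)/def2-SVP. This step's barrier reads 34.7 kcal/mol at B3LYP/def2-SVP and 34.1 kcal/mol at B3LYP-D3(BJ)/def2-SVP, a move by -0.6 kcal/mol. Over 166 steps of the class, computed alike, that change has a median of -0.8 kcal/mol; its middle eight tenths run from -1.3 kcal/mol to -0.5 kcal/mol: this step lies inside that span. A next step of this class computed alike: its barrier at B3LYP/def2-SVP plus the class's median, give or take 0.5 kcal/mol, is what to expect at B3LYP-D3(BJ)/def2-SVP: it held in eight of ten or more of these steps. For this step too the sum came within the allowance: 33.9 kcal/mol, 0.2 kcal/mol from its barrier at B3LYP-D3(BJ)/def2-SVP.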